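`O=[N+]([O-])c1ccc(S[C:9]([O:8][CH2:2][CH:4]=[CH2:3])=[S:1])cc1>>O=[N+]([O-])c1ccc(S[C:9](=[O:8])[S:1][CH2:3][CH:4]=[CH2:2])cc1`

`Brc1ccc(S[C:9]([O:8][CH2:2][CH:4]=[CH2:3])=[S:1])cc1>>Brc1ccc(S[C:9](=[O:8])[S:1][CH2:3][CH:4]=[CH2:2])cc1`

Taken from left to right as drawn, each of the two reactions is a [3,3] rearrangement of an O-allylic thiono compound to the S-allylic thiolo compound, drawn as one step.

One thing separates the two structures: the 4-nitrophenyl member has a nitro group on its benzene ring, and the 4-bromophenyl member has a bromine atom in that place. On the left-hand side of each reaction stands the thiono compound. Its central carbon, C9, is bound to S1, to O8 and to a sulfur that links it to the ring. The allyl chain is attached to O8 through its end carbon C2, with C4 in the middle and C3 at the alkene end. On the right-hand side stands the thiolo compound, with the allyl chain on S1 through C3 and with C2 at the alkene end. Both reactions change the same bonds. S1-C3 forms as a new single bond, and O8-C2 breaks. C9-O8 rises to a double bond, and S1-C9 drops to a single bond. In the chain, C2-C4 rises to a double bond, and C4-C3 drops to a single bond. The changed group has the same place on both sides: the ring carbon opposite the one that bears the linking sulfur. It stands on none of the atoms whose bonds change and next to none of them; it sits further off, across the ring from that sulfur on C9.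

The four reaction energies are electronic energies, computed for the gas phase; the four numbers rest on the structures optimised at B3LYP-D3(BJ)/def2-SVP; one definition serves both members: right-hand side less left-hand side, taken between the reactant and the product, each at its lowest located minimum; which member has the lower, that is the more negative, reaction energy is said only for differences above 1.0 kcal/mol.

The reaction energies at B3LYP-D3(BJ)/def2-SVP are -14.2 kcal/mol (the 4-nitrophenyl member) and -12.0 kcal/mol (the 4-bromophenyl member); the two differ by 2.2 kcal/mol, with the 4-nitrophenyl member the lower.

For the reaction energy at ωB97M-V/def2-TZVP the calculation returns -14.9 kcal/mol for the 4-nitrophenyl member and -13.1 kcal/mol for the 4-bromophenyl member; the 4-nitrophenyl member's reaction energy is the lower of the two, by 1.8 kcal/mol.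

The difference, the 4-bromophenyl member's reaction energy less the 4-nitrophenyl member's, is what a formal exchange would cost or give: the 4-bromophenyl member's reaction forwards together with the 4-nitrophenyl member's backwards.

The shifts from B3LYP-D3(BJ)/def2-SVP to ωB97M-V/def2-TZVP are -0.7 kcal/mol (the 4-nitrophenyl member) and -1.1 kcal/mol (the 4-bromophenyl member); the difference between the two changes by 0.4 kcal/mol, from +2.2 kcal/mol to +1.8 kcal/mol.

The count for this class covers 155 pairs built from 135 reactions: signs aside, the median is 1.5 kcal/mol for a reaction energy's shift and 0.4 kcal/mol for a difference's change, and 0.7 kcal/mol bounds the change in eight pairs out of ten; of 72 pairs with a lower member at B3LYP-D3(BJ)/def2-SVP, that member is still the lower at ωB97M-V/def2-TZVP in 58, the other one in none, and the call is too close in 14; the pairs counted for the class include this pair.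

Given a further pair from this class, take the difference as it stands at B3LYP-D3(BJ)/def2-SVP and use that value at ωB97M-V/def2-TZVP: eight pairs out of ten stay within 0.7 kcal/mol; the lower member stays the lower in 58 of 72 pairs that can be ranked; a difference changes by 0.4 kcal/mol in the median, a reaction energy on its own shifts by 1.5 kcal/mol: at least twice as much; the counts compare one setting with the other and give no verdict on either level.

The rule, applied to this pair, misses by 0.4 kcal/mol, within the 0.7 kcal/mol allowed; and the 4-nitrophenyl member keeps the lower reaction energy from B3LYP-D3(BJ)/def2-SVP to ωB97M-V/def2-TZVP.

How often such an estimate holds was counted on some computed cases of the class; for further cases it may hold less often.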